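The bonds that have to be made and broken go on the board underneath the reaction as drawn: `FC(F)[CH2:8][OH:3].FC(F)[C:4](c1ccccc1Cl)=[O:6]>>FC(F)[CH:8]=[O:3].FC(F)[C@@H:4](c1ccccc1Cl)[OH:6]`. Two bonds form, H8-C4 and H3-O6. Two bonds break, H8-C8 and O3-H3. C8-O3 rises to a double bond, and C4-O6 drops to a single bond. Let us read the partners carefully. In the alcohol `[OH:3][CH2:8]C(F)F`, C8 carries a difluoromethyl group, O3 and H8, and H3 sits on O3. In the ketone `[O:6]=[C:4](c1ccccc1Cl)C(F)F`, C4 carries a second difluoromethyl group, a benzene ring with a chlorine on the ring carbon next to the point of attachment, and O6. H8 has to travel from C8 to C4, and H3 from O3 to O6, all in the same step. As drawn, from left to right, this step is an uncatalysed transfer of two hydrogens from an alcohol to a carbonyl group.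

We have the saddle point and the minima on both sides as optimised at B3LYP-D3(BJ)/def2-SVP in gas phase, and each other level on our list is a single point on those geometries. Two questions stand open. How high is the barrier at each level? And how far does each number lie from the one at the geometry's own level?

The level is B3LYP-D3(BJ)/def2-SVP in the gas phase, the energies are given in electronic energy and a barrier is counted from the separated molecules, unless something else is named. We begin at home, where the calculation finds a barrier of 20.7 kcal/mol at B3LYP-D3(BJ)/def2-SVP in the gas phase, in electronic energy, above the separated molecules. Keeping the same basis set, our first single point brings a barrier of 19.1 kcal/mol at PBE0-D3(BJ)/def2-SVP//B3LYP-D3(BJ)/def2-SVP in the gas phase, in electronic energy, above the separated molecules. The second single point on that basis set has a barrier of 25.1 kcal/mol at ωB97X-D/def2-SVP//B3LYP-D3(BJ)/def2-SVP in the gas phase, in electronic energy, above the separated molecules. Then we come to the level with another basis set, which gives a barrier of 27.8 kcal/mol at M06-2X/6-31G(d)//B3LYP-D3(BJ)/def2-SVP in the gas phase, in electronic energy, above the separated molecules.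

Now we turn to the two ends of the step, taking the levels in the same order. The home entry on the board is a 2.9 kcal/mol reaction energy at B3LYP-D3(BJ)/def2-SVP in the gas phase, in electronic energy, between the separate, relaxed molecules of the two sides. Beneath it we write a 2.9 kcal/mol reaction energy at PBE0-D3(BJ)/def2-SVP//B3LYP-D3(BJ)/def2-SVP in the gas phase, in electronic energy, between the separate, relaxed molecules of the two sides. The next line carries a 2.2 kcal/mol reaction energy at ωB97X-D/def2-SVP//B3LYP-D3(BJ)/def2-SVP in the gas phase, in electronic energy, between the separate, relaxed molecules of the two sides. The final line of this column is a 2.8 kcal/mol reaction energy at M06-2X/6-31G(d)//B3LYP-D3(BJ)/def2-SVP in the gas phase, in electronic energy, between the separate, relaxed molecules of the two sides.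

Back to the saddle point, for our second question, and we go down the list once more. Set against B3LYP-D3(BJ)/def2-SVP, PBE0-D3(BJ)/def2-SVP//B3LYP-D3(BJ)/def2-SVP lowers the barrier, counted from the separated molecules, by 1.6 kcal/mol; both barriers are in electronic energy in the gas phase. Next on the list, set against B3LYP-D3(BJ)/def2-SVP, ωB97X-D/def2-SVP//B3LYP-D3(BJ)/def2-SVP raises the barrier, counted from the separated molecules, by 4.4 kcal/mol; both barriers are in electronic energy in the gas phase. And for the level with the other basis set, set against B3LYP-D3(BJ)/def2-SVP, M06-2X/6-31G(d)//B3LYP-D3(BJ)/def2-SVP raises the barrier, counted from the separated molecules, by 7.1 kcal/mol; both barriers are in electronic energy in the gas phase.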